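Notes to self on this cycloaddition, starting from the drawn structures. The dipole is `C/[N+:1]([CH2-:9])=[CH:8]/[C:4](C)=O`. N1 is its middle atom and carries a methyl group, C8 on one side carries an acetyl group, and C9 on the other side is a bare methylene end. The alkene is `CO[CH:5]=[CH2:7]`, with a methoxy group on C5 and a bare methylene end at C7.

Two bonds form, and C8 and C9 can pair with the alkene carbons in two ways. One pairing is `C/[N+:1]([CH2-:9])=[CH:8]/[C:4](C)=O.CO[CH:5]=[CH2:7]>>CO[C@H:5]1[C@@H:8]([C:4](C)=O)[N:1](C)[CH2:9][CH2:7]1`, where C8-C5 and C9-C7 form. The two substituted carbons end up bonded to each other. The other pairing is `C/[N+:1]([CH2-:9])=[CH:8]/[C:4](C)=O.CO[CH:5]=[CH2:7]>>CO[C@@H:5]1[CH2:9][N:1](C)[C@H:8]([C:4](C)=O)[CH2:7]1`, where C8-C7 and C9-C5 form. Here the substituted carbons end up apart. Either way the product is a five-membered ring holding one nitrogen atom, for instance `CO[C@@H]1CCN(C)[C@@H]1C(C)=O` or `CO[C@H]1C[C@@H](C(C)=O)N(C)C1`.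

Each pairing also comes in two forms by name: endo, with the methoxy group pointing to the side of the dipole's middle atom, and exo, with it pointing away. That makes four paths. All four transition states are s-cis: the acetyl carbonyl has its oxygen on the same side of its bond to C8 as the double bond between C8 and N1.

Open questions: which pairing has the lower barrier, how far apart do exo and endo lie within a pairing, and how far have the new bonds come at each saddle point?

Geometry comes next, and a note on the measure of bond change belongs here: the bond orders are of Wiberg's kind, in the IAO basis, at B3LYP-D3(BJ)/def2-SVP. In the bonded pairing, the calculation finds C8-C5 at 2.75 Å and C9-C7 at 2.05 Å at the transition state of the exo substituted carbons bonded path, and the two forming bonds have made 32% of their change in bond order on average. The endo version has C8-C5 at 2.65 Å and C9-C7 at 2.12 Å at the transition state of the endo substituted carbons bonded path, and the two forming bonds have made 30% of their change in bond order on average. Turning to the apart pairing, the exo version has C8-C7 at 2.43 Å and C9-C5 at 2.12 Å at the transition state of the exo substituted carbons apart path, and the two forming bonds have made 36% of their change in bond order on average. The endo version shows C8-C7 at 2.45 Å and C9-C5 at 2.21 Å at the transition state of the endo substituted carbons apart path, and the two forming bonds have made 32% of their change in bond order on average.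

Now the energies. Unless something else is named, an energy here is an electronic energy at ωB97M-V/def2-TZVP on geometries from B3LYP-D3(BJ)/def2-SVP in the gas phase and a barrier is counted from the separated molecules. In rising order of the barrier in electronic energy above the separated molecules at ωB97M-V/def2-TZVP//B3LYP-D3(BJ)/def2-SVP in the gas phase: the endo substituted carbons bonded path, 6.5 kcal/mol, and the exo substituted carbons bonded path, 7.2 kcal/mol, about the same; the exo substituted carbons apart path, 9.9 kcal/mol, and the endo substituted carbons apart path, 10.2 kcal/mol, about the same. The series spans a range of 3.7 kcal/mol between the lowest and the highest value of the barrier in electronic energy above the separated molecules at ωB97M-V/def2-TZVP//B3LYP-D3(BJ)/def2-SVP in the gas phase in the series.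

Within the bonded pairing, the barrier in electronic energy above the separated molecules at ωB97M-V/def2-TZVP//B3LYP-D3(BJ)/def2-SVP in the gas phase of the exo substituted carbons bonded path and that of the endo substituted carbons bonded path lie 0.7 kcal/mol apart, which counts as about the same. The endo substituted carbons bonded path and the exo substituted carbons bonded path lie too close to name a winner. Across the pairings, the barrier in electronic energy above the separated molecules at ωB97M-V/def2-TZVP//B3LYP-D3(BJ)/def2-SVP in the gas phase of the exo substituted carbons apart path lies 3.4 kcal/mol above that of the endo substituted carbons bonded path. In the same comparison, the barrier in electronic energy above the separated molecules at ωB97M-V/def2-TZVP//B3LYP-D3(BJ)/def2-SVP in the gas phase of the endo substituted carbons apart path lies 3.7 kcal/mol above that of the endo substituted carbons bonded path.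

Then the products. In rising order of the reaction energy in electronic energy between the separate, relaxed molecules of the two sides at ωB97M-V/def2-TZVP//B3LYP-D3(BJ)/def2-SVP in the gas phase: the endo substituted carbons bonded path, -54.4 kcal/mol, and the exo substituted carbons apart path, -53.9 kcal/mol, and the exo substituted carbons bonded path, -53.4 kcal/mol, about the same; the endo substituted carbons apart path, -51.6 kcal/mol.

Back to the saddle points. Where on the path does each one stand? The transition state is early in all four paths. Which of the two new bonds has come further? C9-C7 is further along than C8-C5 at the transition state of the exo substituted carbons bonded path. In the endo version of that pairing the answer reads alike: at the transition state of the endo substituted carbons bonded path, C9-C7 is further along than C8-C5. In the other pairing, at the transition state of the exo substituted carbons apart path, C9-C5 is further along than C8-C7.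

How evenly do the two bonds come along in each path? In rising order of the synchronicity at the transition state: the exo substituted carbons bonded path, 0.56; the endo substituted carbons bonded path, 0.64; the exo substituted carbons apart path, 0.79, and the endo substituted carbons apart path, 0.83, about the same.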